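How much of the new ring bond exists at the transition state of this closure? The step as drawn is `C/[C:7]([CH-:4][N+:3]#[C:8]C(F)F)=[N:1]\c1ccccc1>>C[c:7]1[cH:4][n:3][c:8](C(F)F)[n:1]1-c1ccccc1`. As drawn, from left to right, this step is a ring closure of a C-imidoyl nitrile ylide to an imidazole.

Read the left side atom by atom. C7 carries a methyl group, is singly bonded to C4 and doubly bonded to N1, and N1 carries the phenyl group. C4 bears one hydrogen and the formal negative charge. N3 bears the formal positive charge and is triply bonded to C8, and C8 carries the difluoromethyl group. On the right, N1, C7, C4, N3 and C8 make a ring of five atoms. One bond forms, C8-N1, and no bond breaks as drawn.

Three questions stand open. How long is C8-N1 at the transition state? What has become there of the triple bond C8-N3, the double bond C7-N1 and the single bond C4-C7? And has charge moved at the two ends of the new bond by then?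

The optimised structure has C8-N1 at 2.63 Å at the transition state, and the closed ring has C8-N1 at 1.38 Å at the product end of the path. The opening question needs a bond order as well. The charges are IAO charges and the bond orders are of Wiberg's kind, in the IAO basis, at B3LYP-D3(BJ)/def2-SVP. The calculation finds C8-N1 with a bond order of 0.15 at the transition state, and C8-N1 stands at 7% of its change in bond order. Along the chain, the same structure carries C8-N3 with a bond order of 2.03, C7-N1 with a bond order of 1.70 and C4-C7 with a bond order of 1.12. Where does this place the structure between the two ends of the path? The transition state is early.

Now the charges. The carbon end of the new bond shows C8 with a charge of -0.02 e at the reactant end of the path and C8 with a charge of 0.02 e at the transition state. The nitrogen end shows N1 with a charge of -0.29 e at the reactant end of the path and N1 with a charge of -0.30 e at the transition state.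

What does reaching this point cost? What follows is electronic energy at ωB97M-V/def2-TZVP on geometries from B3LYP-D3(BJ)/def2-SVP in the gas phase, with each barrier counted from the minimum at the reactant end of the path, wherever nothing else is named. The path meets a barrier that comes to 1.4 kcal/mol above the minimum at the reactant end of the path, in electronic energy at ωB97M-V/def2-TZVP//B3LYP-D3(BJ)/def2-SVP in the gas phase. Does a surrounding continuum move that height? The barrier, counted from the minimum at the reactant end of the path, rises by 1.3 kcal/mol on the way from the gas phase into the SMD (solvation model based on density) continuum model of acetonitrile, at B3LYP-D3(BJ)/def2-SVP, in electronic energy. The barrier, counted from the minimum at the reactant end of the path, moves by 0.6 kcal/mol on the way from the gas phase into the SMD (solvation model based on density) continuum model of toluene, at B3LYP-D3(BJ)/def2-SVP, in electronic energy: the two values count as about the same. And where does the step end? The closure comes out with a -64.8 kcal/mol reaction energy between the minima at the two ends of the path, in electronic energy at ωB97M-V/def2-TZVP//B3LYP-D3(BJ)/def2-SVP in the gas phase.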